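`O=[C:7]=[CH:5]F.C1C[CH:3]=[CH:8]O1`

In every member the ketene end C5 carries one hydrogen and the group that varies, while its neighbour C7 carries only a doubly bonded oxygen. The other reactant, `[CH:3]1=[CH:8]OCC1`, is the same throughout. Its double bond joins C8 and C3. C8 carries the ring oxygen and a hydrogen, and C3 carries a ring methylene and a hydrogen.

Which bonds change? For the fluoro member the labelled reaction is `O=[C:7]=[CH:5]F.C1C[CH:3]=[CH:8]O1>>O=[C:7]1[C@H:5](F)[C@H:3]2CCO[C@@H:8]12`, and the other members repeat it with their own group on C5. C5-C3 forms and C7-C8 forms, so two new bonds join the molecules. C5-C7 drops to a single bond and C8-C3 drops to a single bond. As drawn, the product holds a four-membered ketone ring fused to the five-membered oxygen ring.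

What differs from member to member? Only the group on C5 changes. The fluoro member `O=C=CF`, the bromo member `O=C=CBr` and the chloro member `O=C=CCl` each place a halogen directly on that carbon. The methylthio member `CSC=C=O` places a sulfur there, and the sulfur carries a methyl group. In all four, the varied group stands directly on a carbon that gains a new bond. A word on terms: by bond order is meant the Wiberg bond order in the IAO basis, by charge the IAO charge, at B3LYP-D3(BJ)/def2-SVP.

What might such a group do to the barrier? The forecaster reasoned that the ketene would act as the acceptor toward the alkene. It reasoned that negative charge would build up on C5. The forecaster concluded that the group would control the barrier through the ketene acceptor orbital and through its tolerance of that charge.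

How should the four members rank? Bromine and chlorine were expected to lower the acceptor orbital and to accommodate the charge comfortably. The forecaster argued that bromine would be the more polarisable and the weaker donor, and that the bromo member would therefore have the lowest barrier with the chloro member just above it. The forecaster reasoned that the lone pairs of fluorine would push back into the ketene and would leave the charge at C5 poorly stabilised. The forecaster expected that the fluoro member would have the highest barrier of the four. The forecaster judged that sulfur would stabilise the adjacent charge, but that its donation into the ketene would deactivate it. The methylthio member was thought to land above the chloro member and slightly below the fluoro member.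

How high are the barriers, then? Energies are given in electronic energy at ωB97M-V/def2-TZVP//B3LYP-D3(BJ)/def2-SVP in the gas phase, unless something else is named, and a barrier is counted from the separated molecules. On the ranking of the four: the blind forecast that the barriers would rise in the order the bromo member, the chloro member, the methylthio member and the fluoro member does not hold: in rising order of the barrier in electronic energy above the separated molecules at ωB97M-V/def2-TZVP//B3LYP-D3(BJ)/def2-SVP in the gas phase: the fluoro member, 15.8 kcal/mol; the chloro member, 22.1 kcal/mol; the bromo member, 23.9 kcal/mol; the methylthio member, 25.9 kcal/mol. The calculation gives a range of 10.1 kcal/mol between the lowest and the highest value of the barrier in electronic energy above the separated molecules at ωB97M-V/def2-TZVP//B3LYP-D3(BJ)/def2-SVP in the gas phase in the series.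

Now the overall energy change from the reactants to the product. As computed, in rising order of the reaction energy in electronic energy between the separate, relaxed molecules of the two sides at ωB97M-V/def2-TZVP//B3LYP-D3(BJ)/def2-SVP in the gas phase: the fluoro member, -37.2 kcal/mol; the chloro member, -31.0 kcal/mol; the bromo member, -29.9 kcal/mol; the methylthio member, -24.8 kcal/mol.

Does the reaction energy go along with the barrier here?

Among the four members, the reaction energy between the separate, relaxed molecules of the two sides rises with the barrier in electronic energy above the separated molecules at ωB97M-V/def2-TZVP//B3LYP-D3(BJ)/def2-SVP in the gas phase.

The charges on the reacting carbons are next. In the calculation, in rising order of the charge on C5 at the transition state: the methylthio member, -0.38 e; the bromo member, -0.33 e; the chloro member, -0.27 e; the fluoro member, 0.04 e.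

Does the charge on C5 at the transition state go along with the barrier?

Among the four members, the charge on C5 at the transition state becomes more negative as the barrier in electronic energy above the separated molecules at ωB97M-V/def2-TZVP//B3LYP-D3(BJ)/def2-SVP in the gas phase rises.

The other three reacting carbons come next, in two of the members. The fluoro member has a charge of 0.28 e on C7 at the transition state of the fluoro member, a charge of 0.05 e on C8 and a charge of -0.09 e on C3. The methylthio member has a charge of 0.29 e on C7 at the transition state of the methylthio member, a charge of 0.07 e on C8 and a charge of -0.11 e on C3.

That leaves the two new bonds: how evenly do they form, and where on the path does the saddle point stand? In rising order of the synchronicity at the transition state: the methylthio member, 0.47; the chloro member, 0.59, and the bromo member, 0.60, and the fluoro member, 0.60, about the same. For the position on the path, the transition state is central in all four members. At the transition state of the fluoro member, C5-C3 is less advanced than C7-C8, with C7-C8 at 1.78 Å at the transition state of the fluoro member. On average the two forming bonds stand at 43% of their change in bond order. At the transition state of the chloro member, C5-C3 is less advanced than C7-C8, and C7-C8 is further along than C5-C3 at the transition state of the bromo member. At the transition state of the methylthio member, C7-C8 is further along than C5-C3, with C7-C8 at 1.75 Å at the transition state of the methylthio member. On average the two forming bonds stand at 42% of their change in bond order.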